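The drawn structure is `C(/c1ccccc1)=[CH:8]\[C@@:9]1([OH:7])[C@@H:1]([NH:2]Cc2ccccc2)[CH2:5][CH2:4][CH2:6][CH2:3]1`. At one end, a phenyl ring is attached to an unlabelled alkene carbon, which is double-bonded to C8, and C8 is bonded to C9. C9 is a ring carbon bearing the hydroxyl oxygen O7. Its ring neighbour C1 bears N2, and N2 carries a benzyl group, which ends the structure at another phenyl ring. A neural network potential named OrbMol v2 gave the energies and geometries. The remaining ring atoms C3, C6, C4 and C5 are methylene carbons, and the chain C9-C3-C6-C4-C5-C1 closes through the C1-C9 bond. No bond forms or breaks: this is a cyclohexane ring passing out of its chair. How do the groups on C9 and C1 stand on this ring, and which of the two chairs lies lower? What shape does the ring take at the far end of the step? O7 on C9 is equatorial, C8 on C9 is axial and N2 on C1 is equatorial in the starting chair; whether this chair is the lower of the two was not computed. From the chair the ring moves to a twist-boat, and the ring's puckering amplitude moves from 0.57 Å through 0.59 Å at the saddle point to 0.77 Å. Counting starts at the starting form, with gas-phase electronic energy. The ring passes from the chair to the transition state over a barrier of 9.7 kcal/mol. The path began from a single initial conformer. The second minimum sits 5.4 kcal/mol above the first. The potential was fitted to ωB97M-V in def2-TZVPD. In the twist-boat, the ring faces a return barrier of 4.3 kcal/mol. The inverted chair lies beyond this step and was not calculated.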